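`[F:3][C:5][F:7].COc1ccccc1C(C)(C)[C:2]#[CH:4]`

Two bonds have to be made in this step, C5-C4 and C5-C2, and the drawing marks none as broken: `[F:3][C:5][F:7].COc1ccccc1C(C)(C)[C:2]#[CH:4]>>COc1ccccc1C(C)(C)[C:2]1=[CH:4][C@:5]1([F:3])[F:7]`. The step drawn here, read from left to right, is an addition of a singlet carbene to an alkyne (a cyclopropene forms).

The carbene `[F:3][C:5][F:7]` is a single carbon, C5, bearing the two fluorine atoms F3 and F7 and no other substituent. The alkyne `[CH:4]#[C:2]C(C)(C)c1ccccc1OC` ends in C4, which carries a hydrogen. Its inner carbon, C2, is joined to a quaternary carbon with two methyl groups and an aromatic ring, and that ring bears a methoxy group on the position next to the point of attachment. On the left of the arrow, C5 has no bond to either alkyne carbon; on the right, it has one to each. C4-C2 is drawn triple on the left and double on the right. The product `COc1ccccc1C(C)(C)[C:2]1=[CH:4][C:5]1([F:3])[F:7]` holds a three-membered ring. Its ring atoms are C2, C4 and C5, and both fluorine atoms stay on C5 as drawn. The aromatic ring, its methoxy group and the two methyl groups are drawn alike on both sides.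

What the drawing leaves open is the path itself: the place of the transition state, the height of the barrier, and the state of the two new bonds on the way. These are taken in turn here, from the reactant end to the product end. For all that comes, unless something else is named, an energy here is an electronic energy at B3LYP-D3(BJ)/def2-SVP in the gas phase, and a barrier is counted from the complex of the two partners. Likewise, bond orders are Wiberg bond orders in the IAO basis. The path runs in one stage.

Where along that path does the transition state lie? The transition state comes at 40% of the stretch of the path in which the bonds change. Judged by how far the bond changes have come at the transition state, 36% on average (under 40% early, over 60% late), the transition state is early; the per cent of the stretch says where it lies on the way, which is another measure. The atom to watch is C5, with its distances to C4 and C2: at 40% of the stretch of the path in which the bonds change the electronic energy at B3LYP-D3(BJ)/def2-SVP in the gas phase is 8.0 kcal/mol above the complex of the two partners, with C5-C4 at 2.52 Å (bond order 0.34), C5-C2 at 1.97 Å (0.40).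

How high is the climb? The calculation gives a barrier of 8.0 kcal/mol in electronic energy above the complex of the two partners at B3LYP-D3(BJ)/def2-SVP in the gas phase. Beside it stands a barrier of 13.6 kcal/mol in electronic energy above the complex of the two partners at ωB97M-V/def2-TZVP//B3LYP-D3(BJ)/def2-SVP in the gas phase.

And what do C5-C4 and C5-C2 look like on the product side of the transition state? At 76% of the stretch of the path in which the bonds change the electronic energy at B3LYP-D3(BJ)/def2-SVP in the gas phase is 7.4 kcal/mol below the complex of the two partners, with C5-C4 at 2.08 Å (bond order 0.70), C5-C2 at 1.45 Å (1.03). At 76% of that stretch the path is not yet at its end: the energy there lies 48.6 kcal/mol above the minimum at the product end of the path. In the calculation, the step as a whole has a -56.0 kcal/mol reaction energy in electronic energy between the minima at the two ends of the path at B3LYP-D3(BJ)/def2-SVP in the gas phase. This step's reaction energy is better taken from ωB97M-V/def2-TZVP, which on the same geometries gives -49.9 kcal/mol.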